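`Fc1c([c:7]cc(c1)Br)N(C[CH:9]=[CH2:3])C(=O)[C@]12C[C@@H](C(C=C2)=O)C(C1=O)=C`

The two bonds on our board are C3-C7 and C3-C9, in the reaction `Fc1c([c:7]cc(c1)Br)N(C[CH:9]=[CH2:3])C(=O)[C@]12C[C@@H](C(C=C2)=O)C(C1=O)=C>>c1c(cc(c2N(C(=O)[C@]34C[C@@H](C(=O)C=C4)C(=C)C3=O)C[CH:9][CH2:3][c:7]21)F)Br`. C3-C7 forms, C3-C9 drops to a single bond, and we draw no bond that breaks. In kind, the step is a closure of a six-membered ring by an aryl radical onto an allyl group.

Let us take our time over the neighbours. In the reactant, C7 is the aryl carbon that bears the radical, and it is bonded to the ring carbon that carries the nitrogen. Fluorine stands on the other carbon next to that nitrogen-bearing carbon, and bromine stands two ring atoms away from C7. C3 is the terminal methylene carbon of the allyl group, and C9 is its neighbouring CH, joined through a methylene group to the nitrogen. The nitrogen also bears an acyl group leading into a bicyclic diketone with two further carbon-carbon double bonds, and we draw no change in them. In the product, C9 bears the radical.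

Now for our open questions. How far apart do C3 and C7 stand at the saddle point? The optimised structures show C3-C7 at 2.38 Å at the saddle point and C3-C7 at 1.51 Å in the path's last minimum. And does C3-C9 in the transition state look like the bond of the reactant or that of the product? Here we line up C3-C9 at 1.32 Å at the path's reactant end, C3-C9 at 1.34 Å in the transition state and C3-C9 at 1.49 Å in the path's last minimum.

How high is the climb, and where does the step finish? For the energies, the measure is gas-phase electronic energy, from the starting minimum. The source of both energies and geometries is OrbMol v2, a neural network potential. For this closure we write down a barrier that comes to 2.9 kcal/mol. The balance of the step is a -40.7 kcal/mol reaction energy from one end of the path to the other. One starting conformer stands behind the barrier. The potential imitates ωB97M-V/def2-TZVPD.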